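Begin at the reactant end of the path, before any bond has started to change. The reaction as drawn is `CC(=O)[N-:3][N+:4](C)=[CH2:9].CO[C:1]#[CH:2]>>CO[C:1]1=[CH:2][N:3](C(C)=O)[N:4](C)[CH2:9]1`. As drawn, from left to right, this step is a 1,3-dipolar cycloaddition of an azomethine imine to an alkyne.

The azomethine imine, `CC(=O)[N-:3][N+:4](C)=[CH2:9]`, offers three reacting atoms in a chain: C9, N4 and N3. C9 is a methylene end, carrying two hydrogens and joined to N4 by a double bond. N4 bears a methyl group and the formal positive charge. N3 is singly bonded to N4 and bears the formal negative charge. It also carries an acetyl group, bonded through the carbonyl carbon, so a carbonyl group stands next to this nitrogen. The alkyne, `CO[C:1]#[CH:2]`, offers two reacting atoms, C1 and C2, joined by a triple bond. Its two ends differ: C1 bears a methoxy group through the oxygen, and C2 carries one hydrogen. This partner has no formal charges.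

Two bonds form between the partners. C9-C1 is a new bond from the methylene carbon to the carbon bearing the methoxy group. N3-C2 is a new bond from the nitrogen bearing the acetyl group to the carbon bearing the hydrogen. Neither partner loses a bond outright, but two bonds change their order as drawn. C9-N4 drops to a single bond, and C1-C2 drops from a triple to a double bond. The bond between the two nitrogens is drawn single on both sides of the reaction. The methyl, acetyl and methoxy groups stay on the atoms that bear them at the start.

The product, `CO[C:1]1=[CH:2][N:3](C(C)=O)[N:4](C)[CH2:9]1`, is a single neutral molecule with a five-membered ring. Walking round that ring from the methoxy-bearing carbon leads to C2, N3, N4 and C9, and then back to C1. C1 and C2 now share the one carbon-carbon double bond of the ring, with the methoxy group on C1. N3 carries the acetyl group and is bonded to C2. N4 carries the methyl group and is bonded to C9, now a ring methylene group. The formal charges of the azomethine imine are gone.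

A bond's progress is the share made of its change in Wiberg bond order from end to end of the path; the energies, electronic, in the gas phase, at B3LYP-D3(BJ)/def2-SVP, count from the complex of the two partners. 10.7 kcal/mol up to the saddle point, -66.2 kcal/mol from end to end of the path. The saddle point has C9-C1 at 2.23 Å (bond order 0.27) and N3-C2 at 2.40 Å (bond order 0.21). At the saddle point the two forming bonds have come 23% of their way on the mean; its class, 57 steps computed alike, has a median of 24%, with eight of ten from 23% to 26%: this step lies at the lower edge of that span, within a point of its end. Of these steps the half with a reaction energy of -58.7 kcal/mol or under has its saddle points at a median of 24%, the other half at 25%: within a point of each other: in this class the two halves do not part; this step is of the more downhill half. Its class beside two others computed alike, in the order of their median reaction energies; each gives that median and the median of how far the bonds have come at the saddle points: this step's class, 57 steps: -58.7 kcal/mol, 24%; a cycloreversion of a primary ozonide to a carbonyl oxide and a carbonyl compound, 32 steps: -10.1 kcal/mol, 54%; a [2+2] cycloreversion of a beta-lactone to a ketene and a carbonyl compound, 143 steps: +25.4 kcal/mol, 62%. On a next step of this step's class allow for 2 points to either side of the class's median: eight of ten or more of its steps lie within that.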